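`C[CH:2]=[O:6].C=[CH:5][NH:9]N`

Notes to self, four-membered ring step. At the saddle point the reacting atoms C2, O6, C5 and N9 form a ring of four atoms, and every bond that changes lies in it. The whole step is `C[CH:2]=[O:6].C=[CH:5][NH:9]N>>C=[CH:5][O:6][CH:2](C)[NH:9]N`.

Reading the structures. The aldehyde `C[CH:2]=[O:6]` brings C2 and O6, joined by a double bond. The other molecule, `C=[CH:5][NH:9]N`, brings C5 and N9, joined by a single bond; C5 is also one end of a vinyl group, and N9 carries a further nitrogen. In the product `C=[CH:5][O:6][CH:2](C)[NH:9]N` the vinyl carbon C5 sits on O6, and N9 sits on C2. So the partners are swapped across the ring. C2-N9 forms. O6-C5 forms. N9-C5 breaks. C2-O6 drops to a single bond. The methyl group on C2 and the terminal nitrogen on N9 stay where they are, outside the ring.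

Geometries: the saddle point and the minima on both sides were optimised at B3LYP-D3(BJ)/def2-SVP in the gas phase. Every other level named below is a single point on those structures.

Questions I want answered. How high is the climb to this four-atom ring? How does the number differ among the levels available for this one saddle point? What does the dispersion term contribute?

Convention to keep in mind: what follows is electronic energy at B3LYP-D3(BJ)/def2-SVP in the gas phase wherever nothing else is named, with each barrier counted from the separated molecules.

Barriers, taken one level after another: with the saddle point and the minima on both sides kept as optimised at B3LYP-D3(BJ)/def2-SVP, the barrier in electronic energy above the separated molecules in the gas phase comes to 48.7 kcal/mol at B3LYP-D3(BJ)/def2-SVP, 53.8 kcal/mol at B3LYP/def2-SVP, 47.3 kcal/mol at M06-2X/def2-TZVP and 47.0 kcal/mol at ωB97M-V/def2-TZVP.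

Now the dispersion term by itself: at B3LYP-D3(BJ)/def2-SVP, in electronic energy, the D3(BJ) dispersion term lowers the barrier, counted from the separated molecules, by 5.1 kcal/mol.

Then the shifts against the geometry's own level, in the same order of levels. To begin, set against B3LYP-D3(BJ)/def2-SVP, M06-2X/def2-TZVP//B3LYP-D3(BJ)/def2-SVP lowers the barrier, counted from the separated molecules, by 1.4 kcal/mol, both in electronic energy in the gas phase. For the remaining entry, set against B3LYP-D3(BJ)/def2-SVP, ωB97M-V/def2-TZVP//B3LYP-D3(BJ)/def2-SVP lowers the barrier, counted from the separated molecules, by 1.7 kcal/mol, both in electronic energy in the gas phase.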